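On seeing the two structures the forecaster thought of a ring. To test that thought, the drawing itself has to be read: `COC[N:3]=[C:5]=[N:6]C.C[C:1](=[O:10])[OH:8]>>COC/[N:3]=[C:5](/[NH:6]C)[O:10][C:1](C)=[O:8]`. As drawn, from left to right, this step is an addition of a carboxylic acid to a carbodiimide over a ring of six, giving the O-acylisourea. Partner A is `C[N:6]=[C:5]=[N:3]COC`, which bears N3, C5 and N6, and partner B is `C[C:1](=[O:10])[OH:8]`, which bears C1, H8, O8 and O10. In partner A, C5 stands between N3 and N6 with a double bond to each; a methyl group sits on N6 and a methoxymethyl group on N3. In partner B, C1 carries the carbonyl oxygen O10 and the hydroxyl oxygen O8, and O8 bears H8. The drawing demands three changes: C5-O10 forms, N6-H8 forms and O8-H8 breaks. Along with them, O10-C1 drops to a single bond, C1-O8 rises to a double bond and N6-C5 drops to a single bond.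

The forecaster reasoned that partner B would supply both the attacking oxygen and the proton from one small fragment. It reasoned that partner A would offer in return a carbon and a basic nitrogen bonded to each other. The two events should then be linked through one cyclic arrangement, and the forecaster expected that ring to ease the barrier. N6 was thought to become basic only as O10 approached C5. O8-H8 should then be stretched but unbroken at the transition state, while N6-H8 would still be forming. The forecaster pictured the whole geometry balanced between reactant and product. The forecaster guessed a figure for the barrier and a length for each of these two bonds.

What moves at the transition state? The computed structure has a single imaginary frequency of 522i cm-1. O8-H8 makes up 56% of the stretching of the three forming and breaking bonds in the imaginary mode, and N6-H8 makes up 34% of the stretching of the three forming and breaking bonds in the imaginary mode. C5-O10 makes up 11% of the stretching of the three forming and breaking bonds in the imaginary mode.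

Where, then, does H8 stand between O8 and N6? The path sets out from O8-H8 at 1.00 Å at the reactant end of the path. The optimised structure has O8-H8 at 1.34 Å at the transition state. The forecast of 1.10 Å for O8-H8 came out 0.24 Å too short.

What of the bond to nitrogen? The path ends with N6-H8 at 1.02 Å at the product end of the path. In the optimised structure the same bond shows N6-H8 at 1.17 Å at the transition state. On this distance, the forecast of 1.45 Å for N6-H8 came out 0.28 Å too long.

And the carbon-oxygen bond that has to form at C5? Its final value is C5-O10 at 1.41 Å at the product end of the path, set against C5-O10 at 2.09 Å at the transition state.

How much bond stands at these distances? A measure has to be fixed before that can be asked. Bond orders are Wiberg bond orders in the IAO basis and charges are IAO charges, at B3LYP-D3(BJ)/def2-SVP. The calculation assigns a bond order of 0.32 for O8-H8 at the transition state and a bond order of 0.55 for N6-H8. The carbon-oxygen contact carries a bond order of 0.23 for C5-O10. Around C1 the two links to oxygen stand at a bond order of 1.43 for C1-O8 and a bond order of 1.45 for O10-C1, and around C5 the links to nitrogen stand at a bond order of 1.51 for N6-C5 and a bond order of 2.07 for C5-N3.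

How far has each change come? O8-H8 has made 60% of its change in bond order, and N6-H8 has made 59% of its change in bond order. C5-O10 has made 25% of its change in bond order. The three forming and breaking bonds have made 48% of their change in bond order on average. The blind forecast that the transition state would be central holds: this is a central transition state.

Does the path break into separate events? Along the path the bonds change in one stage. Along the path O8-H8 and N6-H8 change together, and along the path C5-O10 lags behind N6-H8.

Which way has charge moved between the molecules? Partner A has given up 0.21 e of charge at the transition state, and partner B has taken up 0.21 e of charge at the transition state.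

Energies come next, and their terms must be stated. Unless something else is named, an energy here is an electronic energy at M06-2X/def2-TZVP on geometries from B3LYP-D3(BJ)/def2-SVP in the gas phase, and a barrier is counted from the separated molecules. Which orbital pair lies closer? The gap from the HOMO of partner B to the LUMO of partner A at B3LYP-D3(BJ)/def2-SVP, 8.3 eV, is larger than the gap from the HOMO of partner A to the LUMO of partner B at B3LYP-D3(BJ)/def2-SVP, 7.0 eV.

What is the whole step worth? The calculation arrives at a reaction energy in electronic energy between the separate, relaxed molecules of the two sides at M06-2X/def2-TZVP//B3LYP-D3(BJ)/def2-SVP in the gas phase that comes to -19.7 kcal/mol.

What does it cost to bring each molecule into its shape at the transition state? The electronic distortion energy of partner A at B3LYP-D3(BJ)/def2-SVP in the gas phase, 16.5 kcal/mol, is smaller than that of partner B, 40.4 kcal/mol. Against that cost stands an electronic interaction energy of -55.4 kcal/mol between the two distorted partners at the transition state at B3LYP-D3(BJ)/def2-SVP in the gas phase.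

How high is the pass itself? For this step the calculation has a barrier of 9.2 kcal/mol in electronic energy above the separated molecules at M06-2X/def2-TZVP//B3LYP-D3(BJ)/def2-SVP in the gas phase. The blind forecast of 17.0 kcal/mol for the barrier in electronic energy above the separated molecules at M06-2X/def2-TZVP//B3LYP-D3(BJ)/def2-SVP in the gas phase came out 7.8 kcal/mol too high.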